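The question is which bonds change in this step and what sits at its reacting atoms. The reacting atoms and the groups on them can be read off the drawn reaction, `CN(C)C(=O)[CH2:4][C:9](=O)[N-:5][N+:8](C)(C)C>>CN(C)C(=O)[CH2:4][N:5]=[C:9]=O.C[N:8](C)C`. As drawn, from left to right, this step is a Curtius-type rearrangement of an N-acyl aminimide, the carbon group passing from the acyl carbon to nitrogen as the tertiary amine leaves. The reactant is one neutral molecule with two formal charges: N5 bears the negative charge and N8 the positive one, and these two nitrogens are bonded to each other. N8 carries three methyl groups. N5 is also bonded to C9, the acyl carbon, which bears a doubly bonded oxygen and C4. C4 is a methylene carbon, and its other neighbour is the carbonyl carbon of a dimethylamide group. The product side holds two neutral molecules. One, `CN(C)C(=O)[CH2:4][N:5]=[C:9]=O`, is an isocyanate, with N5 between C4 and C9. The other, `C[N:8](C)C`, is trimethylamine, which holds N8 and its three methyl groups. N8 has four bonded neighbours in the reactant and three in the amine. The new bond is C4-N5. C4-C9 and N5-N8 are gone. C9-N5 rises to a double bond. C9 is then bonded to two atoms alone, N5 and its oxygen, each by a double bond. The geometries come from B3LYP-D3(BJ)/def2-SVP and stay the same at both levels; electronic energies in the gas phase are used throughout; a reaction energy is the difference between the separate, relaxed molecules of the two sides. This step's reaction energy reads -15.3 kcal/mol at M06-2X/def2-TZVP and -14.2 kcal/mol at ωB97M-V/def2-TZVP, a shift of +1.1 kcal/mol. For this class (33 counted steps), the shift has its median at +1.1 kcal/mol; +0.7 kcal/mol to +1.3 kcal/mol holds eight of ten; among those counted, this step lies inside that span. For a further step of this class, its reaction energy at M06-2X/def2-TZVP plus 1.1 kcal/mol stands for the one at ωB97M-V/def2-TZVP, give or take 0.4 kcal/mol (how far that span reaches from its median); the margin is on the shift between the two levels alone, not on how accurate either level is. Worked on this step, -15.3 kcal/mol plus 1.1 kcal/mol makes -14.2 kcal/mol: the value at ωB97M-V/def2-TZVP, to the tenth; without the median shift the two values lie 1.1 kcal/mol apart.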